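In `CO[B:3](OC)[CH2:9]/[CH:8]=[CH:6]/C.FC(F)[CH:4]=[O:7]>>CO[B:3](OC)[O:7][C@@H:4](C(F)F)[C@@H:6](C)[CH:8]=[CH2:9]`, two bonds have to be made and one broken: C6-C4 forms between the methyl-bearing alkene carbon of the allyl chain and the aldehyde carbon, B3-O7 forms between boron and the aldehyde oxygen, and C9-B3 breaks at the methylene end of the chain. The boron partner is a dimethyl allylic boronate: B3 carries two methoxy groups and the chain, in which the methylene carbon C9 is joined to C8, C8 is double-bonded to C6, and C6 bears a methyl group. The other molecule is difluoroacetaldehyde, whose carbonyl carbon C4 bears a hydrogen and a difluoromethyl group and is double-bonded to O7. In the same step, C6-C8 drops to a single bond, C8-C9 rises to a double bond, and O7-C4 drops to a single bond. The atoms B3, O7, C4, C6, C8 and C9 make up the ring of six atoms at the transition state, which has the boat shape. The product is a borate ester with three oxygen atoms on B3; C4 now bears O7 and the difluoromethyl group, and its neighbour C6 bears the methyl group and a terminal vinyl group. Of this reaction's class 37 reactions are computed by us and summarised on a card (the numbers of one class's reactions, counted together); each is, as drawn, an allylboration of an aldehyde; without exception they pair 2-allyl-1,3,2-dioxaborolane with an aliphatic aldehyde, or a dimethyl allylic boronate with an aliphatic aldehyde or oxazole-2-carbaldehyde; for each the path counted is the one that passes through a boat-shaped saddle point. The level is ωB97M-V/def2-TZVP//B3LYP-D3(BJ)/def2-SVP in the gas phase, the energies are electronic, and a barrier counts from the separated molecules. Eight of ten barriers of the card lie between 9.1 kcal/mol and 14.3 kcal/mol; the median is 11.7 kcal/mol. How far the median of the others carries as an estimate, the members show: left out in turn and given it, they are missed by 1.8 kcal/mol on the mean; for 62% of them it lies within two kcal/mol. The card's estimate for this reaction, made without it, comes to 11.7 kcal/mol. 10.1 kcal/mol is the barrier from this reaction's own calculation. This reaction's barrier falls inside the span of eight of ten of the card's barriers. The estimate came out 1.6 kcal/mol too high, a miss about as large as the card's mean error of 1.8 kcal/mol. At the saddle point, in eight of ten of the card's reactions C6-C4 measures between 2.22 Å and 2.38 Å; the card's estimate is 2.27 Å, the calculated length 2.35 Å; in eight of ten of the card's reactions B3-O7 measures between 1.52 Å and 1.62 Å; the card's estimate is 1.56 Å, the calculated length 1.60 Å; in eight of ten of the card's reactions C9-B3 measures between 1.72 Å and 1.81 Å; the card's estimate is 1.77 Å, the calculated length 1.72 Å.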